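Notes to self, starting at the reactant end, where the two molecules are still separate and every bond is as drawn. One partner is `CC/[CH:1]=[N+:9](/C)[O-:2]`. In it C1 carries an ethyl group and is double-bonded to N9, N9 carries a methyl group and a formal positive charge, and O2 sits on N9 with a formal negative charge. The other partner is `N#C[C:5](C#N)=[CH2:6]`. In it C6 is a plain methylene end, and C5 carries both cyano groups.

The product is `CC[C@@H:1]1[N:9](C)[O:2][CH2:6][C:5]1(C#N)C#N`, a five-membered ring. Reading the ring off the drawing: C1 is joined to N9, N9 to O2, O2 to C6, C6 to C5, and C5 back to C1. So the bookkeeping is short. C1-C5 forms. O2-C6 forms. C1-N9 drops to a single bond. C5-C6 drops to a single bond. Nothing breaks outright, and the ethyl, methyl and cyano groups ride along unchanged.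

Questions to carry along the path. Do the two new bonds change together or one after the other? Where on the path does the transition state lie? How long are C1-C5 and O2-C6 there, and how high is the barrier?

Two conventions so I can read these notes later. On the bonds, by bond order is meant the Wiberg bond order in the IAO basis. On the energies, unless something else is named, an energy here is an electronic energy at B3LYP-D3(BJ)/def2-SVP in the gas phase, and a barrier is counted from the complex of the two partners.

The thing to look at near the start of the stretch is the pair of gaps that have to close, the carbon end at C1 against C5 and the oxygen end at O2 against C6. In the calculation, 3% into the stretch of the path in which the bonds change, the electronic energy at B3LYP-D3(BJ)/def2-SVP in the gas phase stands at 1.4 kcal/mol above the complex of the two partners; C1-C5 is 3.01 Å long (bond order 0.04), O2-C6 is 2.26 Å long (0.18).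

Next thing to watch: the same two contacts at the top of the profile. How do the two lengths and the two bond orders stand against each other there? The optimised path says that 49% into that stretch the energy stands at 8.5 kcal/mol; C1-C5 is 2.54 Å long (bond order 0.21), O2-C6 is 1.65 Å long (0.68).

Is that point the saddle point itself? Computed, the transition state lies at 49% of the stretch of the path in which the bonds change.

Now the sequence question for the ring closure as a whole. On that, along the path O2-C6 changes before C1-C5.

That leaves the height of the climb, with a check at a second level on the same geometries. The path's own profile has a barrier in electronic energy above the complex of the two partners at B3LYP-D3(BJ)/def2-SVP in the gas phase that comes to 8.5 kcal/mol. The single-point refinement yields a barrier in electronic energy above the complex of the two partners at ωB97M-V/def2-TZVP//B3LYP-D3(BJ)/def2-SVP in the gas phase that comes to 8.6 kcal/mol.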